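`COC(=O)[C:2](C)=[N+:8]=[N-:3].COC[C:5](C)=[S:9]`

We start from the ring of five atoms in which the bonds change: C2, N8, N3, C5 and S9. Let us put the whole step on the board: `COC(=O)[C:2](C)=[N+:8]=[N-:3].COC[C:5](C)=[S:9]>>COC[C@:5]1(C)[N:3]=[N:8][C@:2](C)(C(=O)OC)[S:9]1`. The step drawn here, read from left to right, is a 1,3-dipolar cycloaddition of a diazo compound to a thiocarbonyl group. Partner A is `COC(=O)[C:2](C)=[N+:8]=[N-:3]`, which bears C2, N3 and N8, and partner B is `COC[C:5](C)=[S:9]`, which bears C5 and S9.

Reading the drawing, two bonds form, C2-S9 and N3-C5. C2-N8 drops to a single bond, and S9-C5 drops to a single bond. Now we look at what sits on the ring atoms. C2 carries a methyl group and the ester group, and C5 carries a methyl group and a methoxymethyl group. N8 is drawn with the formal plus charge, N3 with the formal minus charge. S9 carries nothing beyond its bond to C5.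

A word on our vocabulary: by bond order is meant the Wiberg bond order in the IAO basis, by charge the IAO charge, at B3LYP-D3(BJ)/def2-SVP.

Now the open questions. How far has each new bond come when the system crosses the saddle point? Does one of them run ahead of the other, or do they travel in step? What happens meanwhile to the bonds already present?

The saddle point shows lengths of 2.48 Å for C2-S9 and 2.14 Å for N3-C5 at the transition state. When the ring is closed, we have a C2-S9 distance of 1.86 Å at the product end of the path and an N3-C5 distance of 1.48 Å. In terms of bonding, the bond order of C2-S9 at the transition state, 0.31, and that of N3-C5, 0.35, are about the same. Tracing the whole path, along the path N3-C5 and C2-S9 change together, and on average the two forming bonds stand at 34% of their change in bond order at the transition state. Comparing the two new bonds, at the transition state, N3-C5 and C2-S9 are about equally far along. Among the bonds already drawn in the partners, the optimised structure has C2-N8 with a bond order of 1.28 at the transition state, S9-C5 with a bond order of 1.48 and N8-N3 with a bond order of 2.25. Where does this point lie between the two ends? The transition state is early, and the path runs in one stage.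

We turn to energies. Here the level is ωB97X-D/def2-TZVP//B3LYP-D3(BJ)/def2-SVP in the gas phase, energies are told in free energy (low modes after Grimme, 1 atm) and a barrier is measured from the separated molecules, save where something else is named. Which partner gives electrons to the other? Looking at the frontier orbitals, the gap from the HOMO of partner A to the LUMO of partner B at B3LYP-D3(BJ)/def2-SVP, 4.3 eV, and the gap from the HOMO of partner B to the LUMO of partner A at B3LYP-D3(BJ)/def2-SVP, 4.1 eV, are about the same. What does it cost to bend each partner into its shape at the saddle point? The electronic distortion energy of partner A at B3LYP-D3(BJ)/def2-SVP in the gas phase, 16.4 kcal/mol, is larger than that of partner B, 6.7 kcal/mol. Beside that cost stands an electronic interaction energy of -21.4 kcal/mol between the two distorted partners at the transition state at B3LYP-D3(BJ)/def2-SVP in the gas phase.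

How high is the climb? The calculation arrives at a barrier of 25.9 kcal/mol at ωB97X-D/def2-TZVP//B3LYP-D3(BJ)/def2-SVP in the gas phase, in free energy (low modes after Grimme, 1 atm), above the separated molecules. And where does the step end? Once the ring is closed, the balance is a reaction energy of -6.6 kcal/mol at ωB97X-D/def2-TZVP//B3LYP-D3(BJ)/def2-SVP in the gas phase, in free energy (low modes after Grimme, 1 atm), between the separate, relaxed molecules of the two sides.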